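Student: In `C/C=[C:8](C)\[N:1]=[C:5](\C)[NH:3]O>>C[C:5]#[N:1].C/C=[C:8](/C)[NH:3]O`, which of N3-C8, C8-N1 and N3-C5 have to be made, and which have to be broken?

Tutor: Sorted by what happens to the bonds, this step stands with steps that start from one molecule, from a public data set, recomputed at one level, in which likewise a carbon-nitrogen bond forms, two carbon-nitrogen bonds break and a carbon-nitrogen double bond becomes a triple bond. Of a structure only the changing bonds, and which of them have an atom in common, decide on membership; 9 non-hydrogen atoms is the largest member's size. In the step at hand, N3-C8 forms, while C8-N1 and N3-C5 break. C5-N1 is drawn double in the reactant and triple in the product. The reactant is one open-chain molecule, and its backbone runs from C8 through N1 and C5 to N3. C8 is an alkene carbon: it bears a methyl group and is double-bonded to a carbon that bears a methyl group and a hydrogen. N1 bears no hydrogen; its two neighbours are C8, by a single bond, and C5, by a double bond. C5 bears a methyl group and, by a single bond, N3. N3 bears a hydrogen and a hydroxyl group. In the reactant, two atoms, C5 and N1, separate N3 from C8. At the saddle point, C8, N1, C5 and N3 form a ring of four atoms. The step ends in two molecules. The new N3-C8 bond gives an open-chain alkene in which C8 bears N3 with its hydrogen and hydroxyl group. The other product is acetonitrile, with its new triple bond between C5 and N1; C5 bears a methyl group, and N1 carries the triple bond alone.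

The two barriers told here count from the minimum at the reactant end of the path; in this class one molecule passes through the saddle point; all at B3LYP-D3(BJ)/def2-SVP, geometries and harmonic frequencies too, as an ideal gas at 298.15 K and 1 atm. The Gibbs free energy of activation is the electronic barrier plus the changes in zero-point energy and thermal enthalpy, plus the entropy term, which is minus the temperature times the change in entropy. This step has an electronic barrier of 80.3 kcal/mol; in free energy it stands at 78.0 kcal/mol: a correction of -2.3 kcal/mol. Among 36 steps of this class the correction runs from -2.9 kcal/mol to -1.0 kcal/mol in four cases of five, with -1.9 kcal/mol as its median; the step told here lies inside that range. A margin of 1.0 kcal/mol around the electronic barrier less 1.9 kcal/mol took in at least four in five of these steps: keep it for a further step. The rule's answer for this step is 78.4 kcal/mol, the calculated barrier 78.0 kcal/mol; they part by 0.4 kcal/mol: inside the margin.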